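Read from the drawn structures, the reaction is `[H]/N=[C:3](/N)[C:1](=C)/[N:5]=[N:4]/N>>[H]/N=[C:3](/N)[N:4](N)[N:5]=[C:1]=C`. The carbon C3 bears an imine nitrogen with one hydrogen and an amino group, and its third neighbour is C1. C1 bears a terminal methylene group through a carbon-carbon double bond, and it is joined to N5 as well as to C3. N5 is doubly bonded to N4, and N4 bears a second amino group, the end of a run of three nitrogen atoms. None of the four reacting atoms carries a hydrogen in either structure. Both sides hold the same atoms, and this step is the rearrangement of one molecule. Steps of two public data sets, computed anew, with the same pattern of forming, breaking and order-changing bonds between the same elements make up its class.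

The step changes four bonds among C3, C1, N5 and N4. C3-C1 breaks and C3-N4 forms in the same step, and C3 takes its imine nitrogen and its amino group with it from C1 to N4. N5-N4 drops to a single bond, and C1-N5 rises to a double bond. The bonds to the two amino groups, to the imine nitrogen and to the methylene carbon stay as drawn. At the saddle point the reacting atoms C3, C1, N5 and N4 form a ring of four atoms. New in the product `[H]/N=[C:3](/N)[N:4](N)[N:5]=[C:1]=C` is the nitrogen N4 with three singly bonded neighbours, C3, N5 and its amino group, and the carbon C1 between two double bonds, one to N5 and one to the methylene carbon, with no other substituent.

On geometries from B3LYP-D3(BJ)/def2-SVP throughout: electronic energies in the gas phase, with barriers from the minimum at the reactant end of the path. This step's barrier reads 82.2 kcal/mol at M06-2X/def2-TZVP and 82.2 kcal/mol at ωB97M-V/def2-TZVP, a move by 0.0 kcal/mol. That move has a median of -0.2 kcal/mol in its class (30 steps computed alike) and runs from -0.7 kcal/mol to +0.5 kcal/mol in eight of ten: this step lies inside that span. Between M06-2X/def2-TZVP and ωB97M-V/def2-TZVP the class's median move is small, -0.2 kcal/mol: on a next step of this class computed alike it is the allowance that counts: 0.7 kcal/mol around the barrier at M06-2X/def2-TZVP with the median added, as in eight of ten or more of these steps. For this step the sum is 82.0 kcal/mol and the barrier at ωB97M-V/def2-TZVP 82.2 kcal/mol: 0.2 kcal/mol apart, within the allowance; with nothing added the two barriers lie 0.0 kcal/mol apart; this step is one of the 30 steps counted.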